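`C(=[CH:1]\[c:10]1nc2c([c:2](=[O:4])[n:8]1-[c:9]1[cH:3]c(C)cc[c:5]1[CH3:6])cccn2)/c1ccc(cc1)C#N`

Begin with the groups that flank the moving bond, N8-C9, which ties ring nitrogen N8 to aryl carbon C9 in this molecule: `C(=[CH:1]\[c:10]1nc2c([c:2](=[O:4])[n:8]1-[c:9]1[cH:3]c(C)cc[c:5]1[CH3:6])cccn2)/c1ccc(cc1)C#N`. Take the neighbours in turn. Of the four atoms beside the axis, C2 bears a carbonyl oxygen, C10 bears an alkene or imine carbon, C3 bears a hydrogen and C5 bears a methyl group. Out on C1 an alkene carries a benzene ring with a cyano group, and a further methyl group sits on the aryl ring, away from the axis. What happens along N8-C9? No bond forms or breaks: this is a turn about the bond between two aromatic rings, by way of the flat form. Who supplied the numbers? A neural network potential named OrbMol v2 produced both geometries and energies. Before you see them, follow a forecast made blind, from the drawing and the motion alone.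

The forecaster saw N8 flanked by carbonyl carbon C2 and by C10 with its styryl arm, and judged that the aryl ring, with its methyl on C5, could not sit flat at the start. With both sides of the nitrogen crowded, the forecaster placed the rings close to perpendicular, allowing a little departure for the unequal methyl and vinyl arm and for some weak contact with O4. In the flat form, the forecaster pictured the methyl on C5 sliding past O4 while H3 passed C10 and C1, and took the contact between methyl and oxygen as the main cost. This seemed the easier of the available passages, as the methyl met the small oxygen rather than the styryl arm. The forecaster still counted it a double clash, but expected relief to bring the barrier well below the rigid value, with the styryl arm twisting from H3, the C2 carbonyl splaying outward, N8-C9 stretching and bending, and the nitrogen puckering a little. Almost nothing was credited to electronic gain in the flat form, the nitrogen's electrons being already committed to the carbonyl and ring, and the forecaster settled on a substantial barrier, enough to make the rotation slow.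

Now turn to the calculation. The potential aims to copy ωB97M-V with def2-TZVPD. Which atoms meet at the top of the path? At the transition state C10 faces C3 and C2 faces C5. How far does the ring swing? The twist about N8-C9 is about 80° at the start, 4° in the transition state and about 75° at the end. The forecast of 83° for the twist at the start was about 3° too wide. At the saddle point the torsion angle C10-N8-C9-C5 comes to -176°. What are the tightest contacts on each edge? Where C10 passes C3, the nearest approach is C1···H3 at 2.33 Å, and on the edge where C2 faces C5, the closest contact at the saddle point is O4···H6 at 2.24 Å. Does the hinge itself give way? At the saddle point the angle C10-N8-C9 comes to 122°; it is 123° at the start and 122° at the end, and N8-C9 keeps the value 1.44 Å from start to end. What does the passage cost? Gas-phase electronic energy is meant, counted from the first minimum. The turn demands a barrier of 25.9 kcal/mol. The path was followed from a single starting conformer. The guess of 23.0 kcal/mol for the barrier ended up 2.9 kcal/mol too low. Where does the path finish? The end lies at 0.5 kcal/mol against the start, which counts as level. And the other way round? The passage with C10 facing C5 was not computed.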